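On seeing the structures, the forecaster thought of a carboxyl group walking across a three-carbon allyl unit. The reactant is `C[CH:4]([C:7](=O)O)/[C:8](N)=[CH:1]\N` and the product is `C/[CH:4]=[C:8](\N)[CH:1](N)[C:7](=O)O`. As drawn, the carboxyl carbon C7 sits on C4, the carbon that also bears the methyl group. In the product C7 sits on C1, the carbon that carries an amino group. C7-C4 breaks and C1-C7 forms. The drawn double bond moves along the chain: C1-C8 drops to a single bond, and C8-C4 rises to a double bond. C8 keeps its own amino group throughout. The reacting atoms C1, C8, C4 and C7 make up a ring of four atoms at the transition state.

The forecaster pictured C7 bridging the two ends of the allyl unit. It reasoned that a neutral shift of this kind would have poor orbital overlap and should be very costly. The forecaster argued that the two amino groups could spread a positive charge over the allyl part, while the carboxyl fragment could leave with the bonding pair. It expected strong charge separation at the saddle point, with C7 only weakly attached to either end. The forecaster judged that the gas phase would reward such separation only in part, so it expected a barrier well under that of a neutral shift. The forecaster thought the two sides of the reaction were almost equal in energy, on the mistaken premise that each has an alkene next to one amino group; the product's alkene carries one, but the reactant's carries two. With no driving force either way, the transition state was expected to lie midway. Both partial bonds should then be stretched a long way and be almost equal in length. The forecaster reasoned that the methyl group on C4 would let that carbon keep the carboxyl group a little tighter, so C7-C4 should be the slightly shorter of the two.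

Now to the optimised geometry, beginning with the new bond. The saddle point shows a C1-C7 distance of 1.78 Å at the transition state, on the way to a C1-C7 distance of 1.53 Å at the product end of the path. The blind forecast of 2.30 Å for C1-C7 at the transition state is 0.52 Å longer than the calculated value. The bond being given up starts from a C7-C4 distance of 1.52 Å at the reactant end of the path, and the search for the saddle point finds a C7-C4 distance of 1.77 Å at the transition state. For this second length, the forecast of 2.22 Å for C7-C4 is 0.45 Å longer than the calculated value.

How far each bond has come is a question for the bond orders; the bond orders are of Wiberg's kind, in the IAO basis and the charges are IAO charges, at B3LYP-D3(BJ)/def2-SVP. The carboxyl carbon is attached to both ends, with a bond order of 0.62 for C1-C7 at the transition state and a bond order of 0.61 for C7-C4. In terms of progress, C1-C7 has made 66% of its change in bond order, whereas C7-C4 has made 36% of its change in bond order. On average the two forming and breaking bonds stand at 51% of their change in bond order. On where the saddle point lies along the path: the blind forecast that the transition state would be central holds: this is a central transition state.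

What remains is the cost of getting there. A word on conventions: energies are given in electronic energy at ωB97M-V/def2-TZVP//B3LYP-D3(BJ)/def2-SVP in the gas phase, unless something else is named, and a barrier is counted from the minimum at the reactant end of the path. The two minima are linked by a -0.8 kcal/mol reaction energy in electronic energy between the minima at the two ends of the path at ωB97M-V/def2-TZVP//B3LYP-D3(BJ)/def2-SVP in the gas phase. Moving C7 across the four-atom ring has a barrier in electronic energy above the minimum at the reactant end of the path at ωB97M-V/def2-TZVP//B3LYP-D3(BJ)/def2-SVP in the gas phase that comes to 60.4 kcal/mol. The blind forecast of 40.0 kcal/mol for the barrier in electronic energy above the minimum at the reactant end of the path at ωB97M-V/def2-TZVP//B3LYP-D3(BJ)/def2-SVP in the gas phase lies 20.4 kcal/mol under the calculated value.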